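The forecaster thought at once about which ends of the two molecules would meet. The step as drawn is `Cl[C:4]#[N+:6][N-:3]c1ccccc1.c1coc([C:9]#[CH:2])n1>>Cl[c:4]1[n:6][n:3](-c2ccccc2)[c:9](-c2ncco2)[cH:2]1`. As drawn, from left to right, this step is a 1,3-dipolar cycloaddition of a nitrile imine to an alkyne. Partner A is `Cl[C:4]#[N+:6][N-:3]c1ccccc1`, which bears N3, C4 and N6, and partner B is `[CH:2]#[C:9]c1ncco1`, which bears C2 and C9. In partner A, C4 carries the chlorine, N6 stands in the middle of the chain and N3 carries the phenyl ring. In partner B, C2 is the terminal carbon of the triple bond and still has its hydrogen, while C9 carries the oxazole ring. Two bonds form, C4-C2 and N3-C9, and a five-membered ring closes that holds N3 and N6 next to each other.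

The forecaster reasoned that C4 and C2 should have the largest orbital coefficients on their partners. It expected the C4-C2 pairing to be the stronger interaction and to run ahead of the other one. The forecaster thought that the chlorine would make C4 a slightly better electrophile. It reasoned that the phenyl ring would spread the charge on N3 and make that nitrogen slower to bond. From this the forecaster expected C4-C2 to be the shorter contact at the transition state and N3-C9 to stay clearly longer. The forecaster judged the ring closure strongly exothermic, so it expected the transition state to come early, before much bonding. It reasoned that the electronic barrier should be small. It also thought that ordering the two partners into a cyclic arrangement would add to that barrier when counted as free energy from their complex.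

Now to the calculation. The level is ωB97M-V/def2-TZVP//B3LYP-D3(BJ)/def2-SVP in the gas phase, the energies are given in free energy (low modes after Grimme, 1 M) and a barrier is counted from the complex of the two partners, unless something else is named. The path has a single stage. The optimised saddle point has C4-C2 at 2.34 Å at the transition state. The forecast of 2.20 Å for C4-C2 proved 0.14 Å too short, which counts as a hit. The second contact comes out with N3-C9 at 2.67 Å. The forecast of 2.50 Å for N3-C9 proved 0.17 Å too short. For scale, the finished ring has C4-C2 at 1.41 Å at the product end of the path and N3-C9 at 1.38 Å.

How far have the bonds come at the saddle point? By bond order is meant the Wiberg bond order in the IAO basis, by charge the IAO charge, at B3LYP-D3(BJ)/def2-SVP. The new contacts carry a C4-C2 bond order of 0.20 at the transition state and an N3-C9 bond order of 0.10. Within the partners, the existing bonds show a C4-N6 bond order of 1.99, an N6-N3 bond order of 1.46 and a C2-C9 bond order of 2.62. C4-C2 has made 15% of its change in bond order, and N3-C9 has made 8% of its change in bond order. On average the two forming bonds stand at 11% of their change in bond order. The blind forecast that the transition state would be early holds: this is an early transition state.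

Next come the frontier orbitals. Partner A has the HOMO of partner A at -6.1 eV at B3LYP-D3(BJ)/def2-SVP and the LUMO of partner A at -2.4 eV at B3LYP-D3(BJ)/def2-SVP. Partner B has the HOMO of partner B at -6.8 eV at B3LYP-D3(BJ)/def2-SVP and the LUMO of partner B at -1.3 eV at B3LYP-D3(BJ)/def2-SVP. The gap from the HOMO of partner A to the LUMO of partner B at B3LYP-D3(BJ)/def2-SVP, 4.8 eV, is larger than the gap from the HOMO of partner B to the LUMO of partner A at B3LYP-D3(BJ)/def2-SVP, 4.4 eV.

Then there is the cost of reshaping each molecule for the saddle point. The electronic distortion energy of partner A at B3LYP-D3(BJ)/def2-SVP in the gas phase, 5.8 kcal/mol, is larger than that of partner B, 3.0 kcal/mol. Against that cost stands an electronic interaction energy of -10.3 kcal/mol between the two distorted partners at the transition state at B3LYP-D3(BJ)/def2-SVP in the gas phase.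

Last come the energies of the step itself. The ring closure comes with a -104.8 kcal/mol reaction energy at ωB97M-V/def2-TZVP//B3LYP-D3(BJ)/def2-SVP in the gas phase, in free energy (low modes after Grimme, 1 M), between the minima at the two ends of the path. For the climb to the saddle point, the calculation arrives at a 9.4 kcal/mol barrier at ωB97M-V/def2-TZVP//B3LYP-D3(BJ)/def2-SVP in the gas phase, in free energy (low modes after Grimme, 1 M), above the complex of the two partners. The blind forecast of 20.0 kcal/mol for the barrier in free energy (low modes after Grimme, 1 M) above the complex of the two partners at ωB97M-V/def2-TZVP//B3LYP-D3(BJ)/def2-SVP in the gas phase proved 10.6 kcal/mol too high.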